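`FC(F)(F)[C:3]1=[N:1][C@H:5](F)[CH2:2]1`

Look at the ring as drawn and take the groups in turn. C5 carries a fluorine and a hydrogen, C3 carries the trifluoromethyl group, and C2 is a methylene bonded to both of them. N1 is joined to C3 by a double bond and to C5 by a single bond. The ring has four atoms. Here is the step: `FC(F)(F)[C:3]1=[N:1][C@H:5](F)[CH2:2]1>>FC(F)(F)[C:3](=[CH2:2])/[N:1]=[CH:5]/F`.

The step drawn here, read from left to right, is a four-electron ring opening of a 1-azetine.

What has to happen? One bond breaks: C2-C5. In the drawing, C2-C3 rises to a double bond, N1-C5 rises to a double bond, and C3-N1 drops to a single bond. You now have three questions. How far has C2-C5 stretched at the saddle point? How far have the bonds around it changed? Does charge gather on either end of the breaking bond?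

A word on the measures: the charges are IAO charges and the bond orders are of Wiberg's kind, in the IAO basis, at B3LYP-D3(BJ)/def2-SVP. The reactant has C2-C5 at 1.56 Å at the reactant end of the path, and the saddle point has C2-C5 at 2.06 Å at the transition state. In terms of bond order, the same saddle point has a bond order of 0.54 for C2-C5, and C2-C5 has covered 46% of the way to its product bond order. And the neighbours? The transition state shows a bond order of 1.34 for C2-C3, a bond order of 1.32 for N1-C5 and a bond order of 1.52 for C3-N1.

Now the charges. For the methylene end, the calculation has a charge of -0.31 e on C2 at the reactant end of the path and a charge of -0.35 e on C2 at the transition state. For the fluorine-bearing end, the optimised structures have a charge of 0.30 e on C5 at the reactant end of the path and a charge of 0.32 e on C5 at the transition state.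

Where does this point lie on the path? The saddle point is central, and along the path the bonds change in one stage.

How high is the climb? Energies are given in free energy (low modes after Grimme, 1 atm) at B3LYP-D3(BJ)/def2-TZVP//B3LYP-D3(BJ)/def2-SVP in the gas phase, unless something else is named, and a barrier is counted from the minimum at the reactant end of the path. In the calculation, the barrier in free energy (low modes after Grimme, 1 atm) above the minimum at the reactant end of the path in the gas phase, always with the saddle point and the minima on both sides as optimised at B3LYP-D3(BJ)/def2-SVP, comes to 24.8 kcal/mol at B3LYP-D3(BJ)/def2-SVP, 27.5 kcal/mol at M06-2X/def2-TZVP, 26.7 kcal/mol at PBE0-D3(BJ)/def2-TZVP, 28.5 kcal/mol at ωB97X-D/def2-TZVP and 24.5 kcal/mol at B3LYP-D3(BJ)/def2-TZVP. And with a continuum model around the molecule? Going from the gas phase to the SMD (solvation model based on density) continuum model of acetonitrile at B3LYP-D3(BJ)/def2-SVP, in electronic energy, raises the barrier, counted from the reactant at its lowest located minimum, by 1.7 kcal/mol.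

Where does the step end? The ring-opened product lies at a -15.0 kcal/mol reaction energy in free energy (low modes after Grimme, 1 atm) between the minima at the two ends of the path at B3LYP-D3(BJ)/def2-TZVP//B3LYP-D3(BJ)/def2-SVP in the gas phase.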